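`C/[N:5]=[C:4](\c1cccc(Cl)c1)[O:9][c:2]1ccccc1>>C[N:5]([C:4](c1cccc(Cl)c1)=[O:9])[c:2]1ccccc1`

`CCC/[C:4](=[N:5]\C)[O:9][c:2]1ccccc1>>CCC[C:4]([N:5](C)[c:2]1ccccc1)=[O:9]`

Read from left to right, both reactions drawn here are of one class: each is a Chapman rearrangement.

The 3-chlorophenyl member and the propyl member share one core: an unsubstituted phenyl ring joined through its carbon C2 to O9, O9 joined to C4, C4 double-bonded to N5, and a methyl group on N5. Reading each drawing from left to right, the phenyl ring changes its point of attachment from oxygen to nitrogen. A new bond forms between C2 and N5, and C2-O9 breaks. In the same step C4-N5 drops to a single bond and O9-C4 rises to a double bond, which gives a carbonyl at C4.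

The one group that is changed sits on C4. In the 3-chlorophenyl member, C4 carries a benzene ring with a chlorine meta to the point of attachment. In the propyl member, C4 carries a straight chain of three carbons. C4 is in neither the bond that forms nor the bond that breaks. It lies between N5 and O9, directly next to the two atoms that trade partners at C2.

The 3-chlorophenyl member gives a benzamide that keeps its chlorine, and the propyl member gives a butanamide. Each product has a methyl group and a phenyl ring on N5.

Which barrier is the lower is said only for gaps over 1.0 kcal/mol; the two barriers have one kind of zero: the reactant at its lowest located minimum; the numbers compared are barriers at B3LYP-D3(BJ)/def2-SVP in the gas phase; one set of geometries, from B3LYP-D3(BJ)/def2-SVP, serves both kinds of energy, and the harmonic frequencies come from there too; the free energies are for 298.15 K, each molecule taken as an ideal gas at 1 atm.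

In electronic energy, the 3-chlorophenyl member has a barrier of 39.8 kcal/mol and the propyl member one of 40.9 kcal/mol; between the two lies a gap of 1.1 kcal/mol, the 3-chlorophenyl member being the lower.

In free energy one finds a barrier of 38.9 kcal/mol for the 3-chlorophenyl member and of 39.1 kcal/mol for the propyl member; at 0.2 kcal/mol apart the two are too close to call.

With the change of the kind of energy the 3-chlorophenyl member's barrier moves by -0.9 kcal/mol and the propyl member's by -1.8 kcal/mol; the propyl member's barrier less the 3-chlorophenyl member's makes a gap of +1.1 kcal/mol before the change and of +0.2 kcal/mol after, a move of 0.9 kcal/mol.

Among 178 counted pairs that 132 reactions of the class form, a barrier's move has a median size of 1.0 kcal/mol, a gap's move one of 0.5 kcal/mol, and eight of ten gaps move by no more than 0.9 kcal/mol; 99 of the pairs have a gap that is called in electronic energy: in free energy the order is kept in 79 of these, turned round in none and too close to call in 20; the count holds this pair too.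

Turning to a further pair of the class, carry the gap over from electronic energy to free energy unchanged and allow 0.9 kcal/mol, which covers eight cases of ten; a single barrier is another matter: its median move, 1.0 kcal/mol, is at least twice the gap's, 0.5 kcal/mol; these numbers are on the change of the kind of energy alone, not on how true the harmonic treatment is.

The gap of this pair moves by 0.9 kcal/mol, which lies within the 0.9 kcal/mol of eight in ten; the pair's order, called in electronic energy, comes too close to call in free energy.

How often such an estimate holds was counted on some computed cases of the class; for further cases it may hold less often.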